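`COC(=O)[C:3]#[N+:6][N-:8]C.CS(=O)(=O)/[N:5]=[CH:9]/C`

Five reacting atoms, C3, N6, N8, C9 and N5, make up the ring in which the bonds change. The step as drawn is `COC(=O)[C:3]#[N+:6][N-:8]C.CS(=O)(=O)/[N:5]=[CH:9]/C>>COC(=O)[C:3]1=[N:6][N:8](C)[C@@H:9](C)[N:5]1S(C)(=O)=O`.

The step drawn here, read from left to right, is a 1,3-dipolar cycloaddition of a nitrile imine to an imine.

On the left, C3 carries the ester group and is drawn triple-bonded to N6, which bears a formal positive charge. N8 bears a formal negative charge and a methyl group. In the second molecule, N5 carries the sulfonyl group and is double-bonded to C9, which carries a methyl group. C3-N5 forms and N8-C9 forms, and the two partners become one ring. N5-C9 drops to a single bond, and C3-N6 drops from a triple to a double bond. Three things stay open. How high is the barrier? Is it one number or several? From which zero is it counted?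

The height comes first, and it needs a convention: the level is ωB97M-V/def2-TZVP//B3LYP-D3(BJ)/def2-SVP in the gas phase, the energies are given in electronic energy and a barrier is counted from the separated molecules, unless something else is named. The calculation places this saddle point at a barrier of 2.0 kcal/mol above the separated molecules, in electronic energy at ωB97M-V/def2-TZVP//B3LYP-D3(BJ)/def2-SVP in the gas phase.

What happens when the kind of energy changes? Zero-point energy is the next step away from the bare electronic energy, and with it the step has a barrier of 2.9 kcal/mol above the separated molecules, in electronic energy with zero-point energy at ωB97M-V/def2-TZVP//B3LYP-D3(BJ)/def2-SVP in the gas phase.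

The enthalpy of activation is the difference in heat content between the transition state and the starting molecules at constant pressure. Here the step has a barrier of 2.5 kcal/mol above the separated molecules, in enthalpy at ωB97M-V/def2-TZVP//B3LYP-D3(BJ)/def2-SVP in the gas phase.

And the free energy? The saddle point now stands at a barrier of 16.7 kcal/mol above the separated molecules, in free energy (harmonic, 1 atm) at ωB97M-V/def2-TZVP//B3LYP-D3(BJ)/def2-SVP in the gas phase. The barrier, counted from the separated molecules, rises by 14.7 kcal/mol when free energy (harmonic, 1 atm) takes the place of electronic energy at B3LYP-D3(BJ)/def2-SVP in the gas phase.

How much depends on the treatment of the low modes? Grimme's treatment gives a barrier of 17.3 kcal/mol above the separated molecules, in free energy (low modes after Grimme, 1 atm) at ωB97M-V/def2-TZVP//B3LYP-D3(BJ)/def2-SVP in the gas phase.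

The standard state is the remaining choice. Its change gives a barrier of 14.8 kcal/mol above the separated molecules, in free energy (harmonic, 1 M) at ωB97M-V/def2-TZVP//B3LYP-D3(BJ)/def2-SVP in the gas phase. With Grimme's treatment of the low modes, the step has a barrier of 15.4 kcal/mol above the separated molecules, in free energy (low modes after Grimme, 1 M) at ωB97M-V/def2-TZVP//B3LYP-D3(BJ)/def2-SVP in the gas phase.

From where is the climb counted? The two partners also form a complex, so a second zero exists beside the separated molecules. Counted from the complex of the two partners the barrier in electronic energy at B3LYP-D3(BJ)/def2-SVP in the gas phase is 15.7 kcal/mol higher than counted from the separated molecules. Keep basis-set superposition in mind: with a double-zeta basis, partners that sit close use each other's basis functions, so the complex and the saddle point both come out a few kcal/mol too low relative to the separated molecules.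

This complex is the minimum at the reactant end of the path, a starting point of its own. Counted from it, the calculation finds a barrier of 12.9 kcal/mol above the complex of the two partners, in electronic energy at ωB97M-V/def2-TZVP//B3LYP-D3(BJ)/def2-SVP in the gas phase. The free energy from this zero comes to a barrier of 13.8 kcal/mol above the complex of the two partners, in free energy (harmonic, 1 atm) at ωB97M-V/def2-TZVP//B3LYP-D3(BJ)/def2-SVP in the gas phase.

Where does the step lead? The ring closed at C3-N5 and N8-C9 is the end of the path.

The step has a -52.2 kcal/mol reaction energy between the minima at the two ends of the path, in electronic energy at ωB97M-V/def2-TZVP//B3LYP-D3(BJ)/def2-SVP in the gas phase.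

The path also shows a -48.6 kcal/mol reaction energy between the minima at the two ends of the path, in electronic energy at B3LYP-D3(BJ)/def2-SVP in the gas phase.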